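`C[C:9]#[N+:3][CH2-:1].CC[C:2]#[C:8]C`

Both reactions start from the same dipole, `[CH2-:1][N+:3]#[C:9]C`, which has a methylene end at C1, a methyl group on C9, and N3 between them. Its partner is an internal alkyne with a methyl group on C8 in both members. The one variation sits on C2: the ethyl member carries an ethyl group there, `CC#CCC`, and the methoxy member carries a methoxy group joined through its oxygen, `CC#COC`. The reaction as drawn for the ethyl member is `C[C:9]#[N+:3][CH2-:1].CC[C:2]#[C:8]C>>CC[C:2]1=[C:8](C)[C:9](C)=[N:3][CH2:1]1`. C9-C8 forms and C1-C2 forms. The varied group therefore stands directly on an atom of a new bond, and the methyl group on C8 stands on an atom of the other new bond. The drawn product is a five-membered ring with a carbon-nitrogen double bond.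

The forecaster pictured the dipole as a nucleophile at C1 and an electrophile at C9, probably mistakenly, since the more nucleophilic end of a simple nitrile ylide is usually the nitrile carbon, here C9. It reasoned that the filled orbital of the dipole would meet the empty orbital of the alkyne. It argued that the oxygen lone pair would enrich the alkyne and widen that orbital gap, and it thought that the barrier should grow with that gap. Taking C1 as the nucleophile, it mistakenly judged that C2 would be the alkyne carbon least open to attack by C1 with the methoxy group in place; in fact that group enriches the far carbon, C8, and leaves C2 the more electrophilic of the two. The forecaster concluded that the ethyl member would have the lower barrier, and that the methoxy member would lie above it by a definite gap.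

Energies are given in electronic energy at ωB97M-V/def2-TZVP//B3LYP-D3(BJ)/def2-SVP in the gas phase and a barrier is counted from the separated molecules, unless something else is named. The blind forecast that the ethyl member would have the lower barrier does not hold: the barrier in electronic energy above the separated molecules at ωB97M-V/def2-TZVP//B3LYP-D3(BJ)/def2-SVP in the gas phase for the ethyl member, 11.5 kcal/mol, is higher than that for the methoxy member, 9.9 kcal/mol. On the size of the gap, the blind forecast of 2.0 kcal/mol for the gap by which the ethyl member would lie below the other, both barriers taken in electronic energy above the separated molecules at ωB97M-V/def2-TZVP//B3LYP-D3(BJ)/def2-SVP in the gas phase, came out 3.6 kcal/mol too large. With the methoxy group on C2, the barrier in electronic energy above the separated molecules at ωB97M-V/def2-TZVP//B3LYP-D3(BJ)/def2-SVP in the gas phase of the methoxy member lies 1.6 kcal/mol below that of the ethyl member.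

Each member's transition state comes next. The bond at the varied carbon is C1-C2. C1-C2 at the transition state of the ethyl member, 2.49 Å, is longer than that bond at the transition state of the methoxy member, 2.39 Å. The partner bond, at the carbon bearing the methyl group, is C9-C8, and C9-C8 at the transition state of the ethyl member, 2.46 Å, is shorter than that bond at the transition state of the methoxy member, 2.60 Å. Within the methoxy member, C1-C2 at the transition state of the methoxy member, 2.39 Å, is shorter than C9-C8, 2.60 Å. By bond order is meant the Wiberg bond order in the IAO basis, at B3LYP-D3(BJ)/def2-SVP. C1-C2 and C9-C8 are about equally far along at the transition state of the ethyl member. The mean share of their change in bond order that the two forming bonds have made at the transition state of the ethyl member, 19%, and that at the transition state of the methoxy member, 17%, are about the same. The transition state is early in both members. How evenly do C9-C8 and C1-C2 change in each member? The synchronicity at the transition state of the methoxy member, 0.87, is smaller than that at the transition state of the ethyl member, 0.96. At the product end of the step, the reaction energy in electronic energy between the separate, relaxed molecules of the two sides at ωB97M-V/def2-TZVP//B3LYP-D3(BJ)/def2-SVP in the gas phase for the methoxy member, -105.2 kcal/mol, is lower than that for the ethyl member, -94.6 kcal/mol. Turning back to the barriers, the barrier in electronic energy above the separated molecules at B3LYP-D3(BJ)/def2-SVP in the gas phase for the ethyl member, 9.0 kcal/mol, is higher than that for the methoxy member, 7.9 kcal/mol.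

Which distance at the transition state goes along with the barrier in this pair? In this pair the lower barrier in electronic energy above the separated molecules at ωB97M-V/def2-TZVP//B3LYP-D3(BJ)/def2-SVP in the gas phase goes with the shorter C1-C2 distance at the transition state.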